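`N/[C:5](O)=[CH:7]\C[CH:6]=[O:2]`

Which bonds have to be made and broken between C5, C6, C7 and O2 in `N/[C:5](O)=[CH:7]\C[CH:6]=[O:2]>>N[C:5]1(O)[O:2][CH:6]2C[CH:7]21`?

What changes in this step is this: a carbon-carbon bond forms, a carbon-oxygen bond forms, a carbon-carbon double bond becomes a single bond and a carbon-oxygen double bond becomes a single bond; the class of this step holds steps that start from one molecule, taken from a public data set and computed anew, that share one pattern of such changes with it. For the class it counts which bonds change and which of them share an atom, nothing else in the molecule; no member has more than 9 non-hydrogen atoms.

What is the reactant? It is an open chain of four carbons with an oxygen at one end. C6 is an aldehyde carbon: it holds O2 by a double bond, carries one hydrogen and is bonded to the methylene carbon. That methylene carbon links it to C7, which carries one hydrogen and is joined to C5 by a double bond. C5 bears an amino group and a hydroxyl group.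

Which atoms do the changes join? C6-C7 forms between the aldehyde carbon and the alkene carbon that bears a hydrogen. C5-O2 forms between the carbon with the amino and hydroxyl groups and the aldehyde oxygen. C5-C7 drops to a single bond, and C6-O2 drops to a single bond.

What is new in the product? C5, O2, C6 and C7 make up a four-membered ring. A three-membered carbon ring closes through the methylene carbon, and the two rings share C6-C7. C5 now bears the amino and hydroxyl groups beside its two ring bonds.

Electronic energies in the gas phase, barriers from the minimum at the reactant end of the path; both levels on geometries from B3LYP-D3(BJ)/def2-SVP.

-0.8 kcal/mol: by so much this step's barrier moves from M06-2X/def2-TZVP, 52.9 kcal/mol, to ωB97M-V/def2-TZVP, 52.1 kcal/mol. Among the 118 steps of its class computed alike the median move is -1.8 kcal/mol; between -2.7 kcal/mol and -0.7 kcal/mol lie eight of ten: this step lies inside that span. What carries over to a next step computed alike is the barrier at M06-2X/def2-TZVP plus the class's median, with an allowance of 1.1 kcal/mol, as an estimate of the barrier at ωB97M-V/def2-TZVP: in the class itself that held for eight of ten or more of the steps. This step's own barriers, 52.9 kcal/mol at M06-2X/def2-TZVP and 52.1 kcal/mol at ωB97M-V/def2-TZVP, differ by 0.8 kcal/mol; once the median is added the distance is 1.0 kcal/mol (the sum: 51.1 kcal/mol): within the allowance; for this one step adding the median widens the miss. This step is one of the 118 steps counted.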